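Which bonds have to be made and which broken in `CC[C:1]#[N+:4][CH2-:5].C[C:2]#[C:7]c1cccc(F)c1>>CC[C:1]1=[N:4][CH2:5][C:2](C)=[C:7]1c1cccc(F)c1`?

The step drawn here, read from left to right, is a 1,3-dipolar cycloaddition of a nitrile ylide to an alkyne.

Let us take the bonds in turn. Two bonds form: C1-C7 and C5-C2. Each joins an end of the nitrile ylide to an end of the alkyne, with C1 bonding to C7 and C5 bonding to C2. As for the second half of your question, no bond breaks: every pair of atoms bonded on the left is still bonded on the right. What differs is the drawn multiplicity of two bonds. C7-C2 is a triple bond in the alkyne and a double bond in the product, and the atoms C1 and N4 are joined by a triple bond in the ylide and by a double bond in the product.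

Now the molecules. The left side holds two of them. The nitrile ylide has a three-atom unit, C1, N4 and C5, with a single bond from N4 to C5. N4 carries a formal positive charge and C5 a formal negative charge. C5 is a methylene end with two hydrogens, and an ethyl group stands on C1. In the alkyne, a methyl group stands on C2 and a phenyl ring stands on C7, with a fluorine at a meta position of that phenyl ring relative to C7. The right side holds one molecule without formal charges, and its five-membered ring runs C1, N4, C5, C2, C7 and back to C1. N4 bears neither hydrogen nor substituent there.

Electronic energies in the gas phase are used throughout; one set of geometries, optimised at B3LYP-D3(BJ)/def2-SVP, serves both levels; each reaction energy is taken between the separate, relaxed molecules of the two sides. This step's reaction energy reads -80.7 kcal/mol at B3LYP/def2-SVP and -90.1 kcal/mol at B3LYP-D3(BJ)/def2-SVP; the shift is -9.4 kcal/mol. Among the 296 steps counted for this class, the shift has a median of -7.3 kcal/mol, eight of ten from -9.4 kcal/mol to -5.8 kcal/mol; among those counted, this step lies at the lower end of that span. With a further step of this class in hand, take 7.3 kcal/mol off its reaction energy at B3LYP/def2-SVP to estimate the one at B3LYP-D3(BJ)/def2-SVP; 2.1 kcal/mol is the margin (how far that span reaches from its median); such a margin covers the move from one level to the other and says nothing of the error left at the second. Applied to this step, the rule turns -80.7 kcal/mol into -88.0 kcal/mol (less 7.3 kcal/mol); the value computed at B3LYP-D3(BJ)/def2-SVP is -90.1 kcal/mol; the difference, 2.1 kcal/mol, is inside the margin.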